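`CO/[CH:3]=[CH:9]/[CH:4]=[CH2:1].CO/[CH:6]=[CH:5]/C=O`

I begin with the ring: at the saddle point the reacting atoms form a ring of six, C1, C4, C9, C3, C6 and C5. Now the step as drawn: `CO/[CH:3]=[CH:9]/[CH:4]=[CH2:1].CO/[CH:6]=[CH:5]/C=O>>CO[C@H:3]1[CH:9]=[CH:4][CH2:1][C@@H:5](C=O)[C@@H:6]1OC`.

As drawn, from left to right, this step is a Diels-Alder reaction.

I read the structures. The diene is `[CH2:1]=[CH:4]/[CH:9]=[CH:3]/OC`. C1 is its methylene end, and C3 is its other end and carries a methoxy group. The other partner is `CO/[CH:6]=[CH:5]/C=O`. C5 carries the formyl group and C6 carries a methoxy group. Two bonds form: C1-C5 and C3-C6. C4-C9 rises to a double bond. C1-C4 drops to a single bond. C9-C3 drops to a single bond. C5-C6 drops to a single bond. The new six-membered carbocycle of the product keeps one double bond, C4-C9. The saddle point is endo, with the formyl group's carbonyl s-cis to the reacting C5-C6 double bond.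

Where does the geometry come from? The saddle point and the minima on both sides were optimised at B3LYP-D3(BJ)/def2-SVP. Every other level here is a single point on those geometries. That leaves me three questions. How high is the barrier at each level? What is the reaction energy at each level? How far does each barrier lie from the one at the geometry's own level?

I fix the convention now: what follows is electronic energy at B3LYP-D3(BJ)/def2-SVP in the gas phase, with each barrier counted from the separated molecules, wherever nothing else is named.

Barriers come next. The calculation gives an 18.3 kcal/mol barrier above the separated molecules, in electronic energy at B3LYP-D3(BJ)/def2-SVP in the gas phase. On the same structures, I next have a 22.1 kcal/mol barrier above the separated molecules, in electronic energy at ωB97X-D/def2-SVP//B3LYP-D3(BJ)/def2-SVP in the gas phase. The remaining level yields a 25.4 kcal/mol barrier above the separated molecules, in electronic energy at ωB97X-D/6-311+G(d,p)//B3LYP-D3(BJ)/def2-SVP in the gas phase.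

Now the reaction energies, with the product in view. I start from a -29.6 kcal/mol reaction energy between the separate, relaxed molecules of the two sides, in electronic energy at B3LYP-D3(BJ)/def2-SVP in the gas phase. The next entry is a -37.1 kcal/mol reaction energy between the separate, relaxed molecules of the two sides, in electronic energy at ωB97X-D/def2-SVP//B3LYP-D3(BJ)/def2-SVP in the gas phase. I close this set with a -31.8 kcal/mol reaction energy between the separate, relaxed molecules of the two sides, in electronic energy at ωB97X-D/6-311+G(d,p)//B3LYP-D3(BJ)/def2-SVP in the gas phase.

Last question, the shifts, in the same order of levels. From B3LYP-D3(BJ)/def2-SVP to ωB97X-D/def2-SVP//B3LYP-D3(BJ)/def2-SVP the barrier, counted from the separated molecules, rises by 3.8 kcal/mol; both barriers are in electronic energy in the gas phase. From B3LYP-D3(BJ)/def2-SVP to ωB97X-D/6-311+G(d,p)//B3LYP-D3(BJ)/def2-SVP the barrier, counted from the separated molecules, rises by 7.1 kcal/mol; both barriers are in electronic energy in the gas phase.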